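Begin at the reactant end of the path, before any bond has started to change. Two molecules meet in this step: `C[c:4]1[n:1][cH:3][cH:8][n:6][n:7]1.O=C(C(F)(F)F)[CH:10]=[CH2:5]>>C[C@:4]12[N:1]=[CH:3][C@H:8]([N:6]=[N:7]1)[CH2:5][C@H:10]2C(=O)C(F)(F)F`. As drawn, from left to right, this step is a Diels-Alder reaction of an azine with an alkene.

What is the azine? It is `C[c:4]1[n:1][cH:3][cH:8][n:6][n:7]1`, a six-membered ring of three nitrogens and three carbons. Walk round it with me. C4 carries the methyl group and stands between N1 and N7. N1 is joined to C3, C3 to C8, C8 to N6, N6 to N7, and N7 back to C4. C3 and C8 each carry one hydrogen, and the three nitrogens carry nothing. Now look at C4 and C8: they stand across the ring from each other, with N1 and C3 on one side and N7 and N6 on the other.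

And the alkene? It is `[CH2:5]=[CH:10]C(=O)C(F)(F)F`, a ketone with a trifluoromethyl group on one side of its carbonyl group and a vinyl group on the other. C10 is the alkene carbon that bears the carbonyl group, along with one hydrogen. C5 is the methylene end.

Which atoms join? C4, the ring carbon with the methyl group, meets C10, the alkene carbon with the carbonyl group, and C4-C10 forms. C8, the ring carbon with a hydrogen, meets the methylene end C5, and C8-C5 forms. Those are the two new bonds.

What becomes of the rest? Take the alkene: C10-C5 drops to a single bond. Take the ring: N7-N6 rises to a double bond, and N1-C3 rises to a double bond. C4-N7, C4-N1, N6-C8 and C3-C8 each drop to a single bond. None of the bonds drawn in the reactants breaks; each of these only changes its order.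

Where does that leave you? You arrive at `C[C@@:4]12[N:1]=[CH:3][C@@H:8]([CH2:5][C@H:10]1C(=O)C(F)(F)F)[N:6]=[N:7]2`, a bicyclic product. C4 and C8 are now linked by three bridges of two atoms each: N1 and C3, N7 and N6, C10 and C5. C4 bears the methyl group along with N1, N7 and C10. C8 bears its hydrogen along with C3, N6 and C5. C10 still bears the carbonyl group with its trifluoromethyl group, and C5 is now a methylene group between C10 and C8.

Counted from the complex of the two partners, the energies are electronic, at B3LYP-D3(BJ)/def2-SVP in the gas phase; how far a bond has come is measured by the share made of its change in Wiberg bond order from end to end of the path. 20.6 kcal/mol is the barrier, -4.0 kcal/mol the reaction energy. The saddle point has C4-C10 at 2.39 Å (bond order 0.26) and C8-C5 at 1.94 Å (bond order 0.50). On the mean the two forming bonds have come 41% of their way at the saddle point; the 210 steps of its class computed alike show a median of 42%, eight of ten between 39% and 44%: this step lies inside that span. Up to a reaction energy of -7.0 kcal/mol, their median, these steps make up the more downhill half, with saddle points at a median of 41%; the other half at 43%: in this class the bonds have come less far at the saddle points of the more downhill steps; this step is of the less downhill half. The 87 classes computed alike, cut in three by their median reaction energies: in the most downhill third (-107.9 kcal/mol to -31.5 kcal/mol) the classes' saddle points lie at a median of 27%, in the middle third at 39%, in the third at the uphill end (-9.5 kcal/mol to +39.7 kcal/mol) at 51%; this step's class, at -7.0 kcal/mol, is of the last third; for related steps textbooks know this direction, the more downhill the earlier the saddle point, as the Hammond postulate. For steps of this kind the more reliable ωB97M-V/def2-TZVP puts the reaction energy about 6 kcal/mol lower than B3LYP-D3(BJ)/def2-SVP does, which would make it about -10 kcal/mol for this step. At ωB97M-V/def2-TZVP the median reaction energy for this step's class would be about -13 kcal/mol in place of -7.0 kcal/mol.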